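Notes to self, reading the drawing before anything else: `C[C:1]1=[CH:6][C:8](=O)[C@@H:2]1C1CCC1>>C/[C:1]([CH:6]=[C:8]=O)=[CH:2]/C1CCC1`. In the four-membered ring, C1 carries a methyl group and its double bond to C6, C6 carries one hydrogen, C8 is the carbonyl carbon, and C2 is the saturated stereocentre with a hydrogen and a cyclobutyl group on it. C2 is joined to both C1 and C8, so the ring closes there.

As drawn, from left to right, this step is an electrocyclic ring opening of a cyclobutenone to a vinylketene. C8-C2 breaks. C1-C2 rises to a double bond, C8-C6 rises to a double bond, and C6-C1 drops to a single bond.

The forecaster reasoned that a four-membered ring with a double bond and a carbonyl carbon would store a lot of energy and that opening it would release that energy. It thought that a conjugated vinylketene with a well substituted alkene would put the product clearly below the reactant. The saddle point should come with C8-C2 only partly stretched and the twisting only partly done. The forecaster reasoned that the developing ketene and diene character would ease the climb.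

Now for the height of that climb. The level is ωB97M-V/def2-TZVP//B3LYP-D3(BJ)/def2-SVP in the gas phase and the energies are given in electronic energy, unless something else is named; a barrier is counted from the reactant at its lowest located minimum. The calculation puts the step at a barrier of 31.9 kcal/mol in electronic energy above the reactant at its lowest located minimum at ωB97M-V/def2-TZVP//B3LYP-D3(BJ)/def2-SVP in the gas phase. The blind forecast of 26.0 kcal/mol for the barrier in electronic energy above the reactant at its lowest located minimum at ωB97M-V/def2-TZVP//B3LYP-D3(BJ)/def2-SVP in the gas phase came out 5.9 kcal/mol too low.

Same saddle point, other kinds of energy. The first stop is a barrier of 30.0 kcal/mol in electronic energy with zero-point energy above the reactant at its lowest located minimum at ωB97M-V/def2-TZVP//B3LYP-D3(BJ)/def2-SVP in the gas phase. The next stop is a barrier of 30.1 kcal/mol in enthalpy above the reactant at its lowest located minimum at ωB97M-V/def2-TZVP//B3LYP-D3(BJ)/def2-SVP in the gas phase. The free energy of activation is the free-energy gap between the reactant and the saddle point, the quantity that enters the rate constant of the step. The harmonic treatment yields a barrier of 29.8 kcal/mol in free energy (harmonic, 1 atm) above the reactant at its lowest located minimum at ωB97M-V/def2-TZVP//B3LYP-D3(BJ)/def2-SVP in the gas phase. Going from electronic energy to free energy (harmonic, 1 atm) at B3LYP-D3(BJ)/def2-SVP in the gas phase lowers the barrier, counted from the reactant at its lowest located minimum, by 2.0 kcal/mol. Handling the low modes after Grimme gives a barrier of 30.0 kcal/mol in free energy (low modes after Grimme, 1 atm) above the reactant at its lowest located minimum at ωB97M-V/def2-TZVP//B3LYP-D3(BJ)/def2-SVP in the gas phase. With the standard state changed, the harmonic treatment yields a barrier of 29.8 kcal/mol in free energy (harmonic, 1 M) above the reactant at its lowest located minimum at ωB97M-V/def2-TZVP//B3LYP-D3(BJ)/def2-SVP in the gas phase. The low modes after Grimme, on that same standard state, give a barrier of 30.0 kcal/mol in free energy (low modes after Grimme, 1 M) above the reactant at its lowest located minimum at ωB97M-V/def2-TZVP//B3LYP-D3(BJ)/def2-SVP in the gas phase.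

Now the same geometries at other levels. On the geometries optimised at B3LYP-D3(BJ)/def2-SVP, the saddle point's and those of the minima on both sides, the barrier in electronic energy above the reactant at its lowest located minimum in the gas phase comes to 29.4 kcal/mol at B3LYP-D3(BJ)/def2-SVP, 29.9 kcal/mol at B3LYP/6-31G(d), 32.7 kcal/mol at M06-2X/6-31G(d), 31.0 kcal/mol at M06-2X/def2-TZVP and 31.9 kcal/mol at ωB97M-V/def2-TZVP. Set beside the geometry's own level, going from B3LYP-D3(BJ)/def2-SVP to M06-2X/def2-TZVP//B3LYP-D3(BJ)/def2-SVP, in electronic energy in the gas phase, raises the barrier, counted from the reactant at its lowest located minimum, by 1.6 kcal/mol. Staying with that reference, going from B3LYP-D3(BJ)/def2-SVP to M06-2X/6-31G(d)//B3LYP-D3(BJ)/def2-SVP, in electronic energy in the gas phase, raises the barrier, counted from the reactant at its lowest located minimum, by 3.4 kcal/mol. The third comparison is that going from B3LYP-D3(BJ)/def2-SVP to B3LYP/6-31G(d)//B3LYP-D3(BJ)/def2-SVP, in electronic energy in the gas phase, moves the barrier, counted from the reactant at its lowest located minimum, by 0.5 kcal/mol, which counts as about the same.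

Solvent comes next. Going from the gas phase to a conductor-like polarizable continuum model of acetonitrile at B3LYP-D3(BJ)/def2-SVP, in electronic energy, raises the barrier, counted from the reactant at its lowest located minimum, by 1.7 kcal/mol. With the density-based model, going from the gas phase to the SMD (solvation model based on density) continuum model of acetonitrile at B3LYP-D3(BJ)/def2-SVP, in electronic energy, raises the barrier, counted from the reactant at its lowest located minimum, by 1.7 kcal/mol. For the other solvent, going from the gas phase to a conductor-like polarizable continuum model of toluene at B3LYP-D3(BJ)/def2-SVP, in electronic energy, moves the barrier, counted from the reactant at its lowest located minimum, by 0.9 kcal/mol, which counts as about the same.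

Last, where the step leads. The path closes on a reaction energy in electronic energy between the minima at the two ends of the path at ωB97M-V/def2-TZVP//B3LYP-D3(BJ)/def2-SVP in the gas phase that comes to 1.1 kcal/mol. The geometry's own level has a reaction energy in electronic energy between the minima at the two ends of the path at B3LYP-D3(BJ)/def2-SVP in the gas phase that comes to -1.0 kcal/mol. The two sides show a reaction energy in electronic energy between the separate, relaxed molecules of the two sides at ωB97M-V/def2-TZVP//B3LYP-D3(BJ)/def2-SVP in the gas phase that comes to 1.8 kcal/mol. The blind forecast of -12.0 kcal/mol for the reaction energy in electronic energy between the separate, relaxed molecules of the two sides at ωB97M-V/def2-TZVP//B3LYP-D3(BJ)/def2-SVP in the gas phase came out 13.8 kcal/mol too low.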